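`CC(C)[n:7]1[n:3][c:6](-c2ccccc2)[o:2][c:8]1=O`

An isopropyl group sits on N7 and a phenyl group on C6. The five-membered ring runs through N7, N3, C6, O2 and C8, and C8 carries a carbonyl oxygen between N7 and O2.

What is drawn? The step is `CC(C)[n:7]1[n:3][c:6](-c2ccccc2)[o:2][c:8]1=O>>CC(C)[N-:7][N+:3]#[C:6]c1ccccc1.O=[C:8]=[O:2]`. As drawn, from left to right, this step is a loss of carbon dioxide from a 1,3,4-oxadiazol-2(3H)-one to a nitrile imine.

Which bonds go? Two ring bonds break, C6-O2 and N7-C8. On the right, C8 and O2 stand in carbon dioxide. The other product has a triple bond between C6 and N3, with a positive formal charge on N3 and a negative one on N7.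

What should this cost? The forecaster reasoned that two sigma bonds would rupture with scant bond making in return. It thought the phenyl group should lower the barrier somewhat. The forecaster argued that the alkyl group on N7 should help by stabilizing the anionic nitrogen of the dipole, but that premise is mistaken, as an alkyl group is a weak electron donor and not an acceptor. The forecaster thought carbon dioxide very stable, but it thought the nitrile imine a high-energy, charge-separated dipole. It expected the products to lie above the reactant.

How high is the barrier, then? What follows is electronic energy at ωB97M-V/def2-TZVP on geometries from B3LYP-D3(BJ)/def2-SVP in the gas phase wherever nothing else is named, with each barrier counted from the reactant at its lowest located minimum. The calculation gives a 60.0 kcal/mol barrier in electronic energy above the reactant at its lowest located minimum at ωB97M-V/def2-TZVP//B3LYP-D3(BJ)/def2-SVP in the gas phase. The blind forecast of 40.0 kcal/mol for the barrier in electronic energy above the reactant at its lowest located minimum at ωB97M-V/def2-TZVP//B3LYP-D3(BJ)/def2-SVP in the gas phase was 20.0 kcal/mol too low.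

From where is that counted? The path has a starting point of its own. Counted from it, the climb comes out as a 60.0 kcal/mol barrier in electronic energy above the minimum at the reactant end of the path at ωB97M-V/def2-TZVP//B3LYP-D3(BJ)/def2-SVP in the gas phase.

What do other levels make of the same structures? Keeping the structures of the saddle point and of the minima on both sides as B3LYP-D3(BJ)/def2-SVP gave them, the barrier in electronic energy above the reactant at its lowest located minimum in the gas phase is 54.3 kcal/mol at B3LYP-D3(BJ)/def2-SVP, 54.8 kcal/mol at B3LYP-D3(BJ)/6-31G(d), 51.1 kcal/mol at B3LYP-D3(BJ)/def2-TZVP and 60.0 kcal/mol at ωB97M-V/def2-TZVP.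

How far does each basis move the figure? In electronic energy in the gas phase, the change from B3LYP-D3(BJ)/def2-SVP to B3LYP-D3(BJ)/6-31G(d)//B3LYP-D3(BJ)/def2-SVP moves the barrier, counted from the reactant at its lowest located minimum, by 0.4 kcal/mol, which counts as about the same. In electronic energy in the gas phase, the change from B3LYP-D3(BJ)/def2-SVP to B3LYP-D3(BJ)/def2-TZVP//B3LYP-D3(BJ)/def2-SVP lowers the barrier, counted from the reactant at its lowest located minimum, by 3.2 kcal/mol.

What remains is the surrounding medium. Going from the gas phase to a conductor-like polarizable continuum model of toluene at B3LYP-D3(BJ)/def2-SVP, in electronic energy, lowers the barrier, counted from the reactant at its lowest located minimum, by 2.2 kcal/mol. Going from the gas phase to the SMD (solvation model based on density) continuum model of toluene at B3LYP-D3(BJ)/def2-SVP, in electronic energy, lowers the barrier, counted from the reactant at its lowest located minimum, by 1.7 kcal/mol. Turning to acetonitrile, going from the gas phase to a conductor-like polarizable continuum model of acetonitrile at B3LYP-D3(BJ)/def2-SVP, in electronic energy, lowers the barrier, counted from the reactant at its lowest located minimum, by 4.3 kcal/mol. Going from the gas phase to the SMD (solvation model based on density) continuum model of acetonitrile at B3LYP-D3(BJ)/def2-SVP, in electronic energy, lowers the barrier, counted from the reactant at its lowest located minimum, by 3.5 kcal/mol.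

Where does the step lead? The path closes with a 49.0 kcal/mol reaction energy in electronic energy between the minima at the two ends of the path at ωB97M-V/def2-TZVP//B3LYP-D3(BJ)/def2-SVP in the gas phase. The geometry's own method gives a 42.9 kcal/mol reaction energy in electronic energy between the minima at the two ends of the path at B3LYP-D3(BJ)/def2-SVP in the gas phase. The two products, once apart, stand at a 53.1 kcal/mol reaction energy in electronic energy between the separate, relaxed molecules of the two sides at ωB97M-V/def2-TZVP//B3LYP-D3(BJ)/def2-SVP in the gas phase. The blind forecast of 10.0 kcal/mol for the reaction energy in electronic energy between the separate, relaxed molecules of the two sides at ωB97M-V/def2-TZVP//B3LYP-D3(BJ)/def2-SVP in the gas phase was 43.1 kcal/mol too low.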